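By which two paths does `O=C1CC=C[C@H](C(=O)C(F)(F)F)O1` give off carbon dioxide, how high are their barriers, and what sets their transition states apart?

The reactant is a six-membered ring that holds an ester group. Its labelled form is `O=C(C(F)(F)F)[C@H:8]1[CH:1]=[CH:9][CH2:3][C:4](=O)[O:6]1`. C8 is the ring carbon that bears the trifluoroacetyl group; it also carries one hydrogen and is bonded to the ring oxygen O6. The trifluoroacetyl group has a ketone carbonyl bonded to C8 and a trifluoromethyl group on that carbonyl. Next to C8 stands C1, which is double-bonded to C9. C3 is a methylene group between C9 and C4, and C4 is the carbonyl carbon of the ester, bonded to O6.

The bond changes can be read from the two sides of the reaction. C3-C4 breaks, and C8-O6 breaks. C3 and C8 are thus the two atoms that each give up a bond to the departing unit, which leaves as carbon dioxide, and in that unit O6-C4 rises to a double bond. In the fragment that stays, C3-C9 rises to a double bond, C1-C8 rises to a double bond and C9-C1 drops to a single bond. This fragment is a diene that runs C8, C1, C9, C3 and keeps the trifluoroacetyl group on C8.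

Both paths share this list of changes. They part only at the new double bond between C1 and C8. The E-alkene path leads to `[CH2:3]=[CH:9]/[CH:1]=[CH:8]/C(=O)C(F)(F)F`, with the trifluoroacetyl group and C9 trans across that bond. The Z-alkene path leads to `C=C/C=C\C(=O)C(F)(F)F`, with the same two cis across it. In the transition state on each path, the ketone carbonyl is s-cis to the forming C1-C8 double bond.

The forecaster pictured the trifluoroacetyl group pointing outward on the way to the E-alkene and inward on the way to the Z-alkene. It reasoned that the inward placement would force the ketone carbon and its trifluoromethyl group into the region of the hydrogen on C9 and the C3 methylene, though it was mistaken about the hydrogen on C9, which points outward from the ring, away from an inward group. It thought that the inward placement would also bring the carbonyl oxygen close to the departing O6. The forecaster expected that the outward placement would keep the carbonyl coplanar with the forming double bond, and that the inward placement would twist it partly out of plane. The forecaster expected that the E-alkene path would have the lower barrier, and it guessed a size for the gap.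

The level is ωB97M-V/def2-TZVP//B3LYP-D3(BJ)/def2-SVP in the gas phase and the energies are given in electronic energy, unless something else is named; a barrier is counted from the reactant at its lowest located minimum. The blind forecast that the E-alkene path would have the lower barrier holds: the barrier in electronic energy above the reactant at its lowest located minimum at ωB97M-V/def2-TZVP//B3LYP-D3(BJ)/def2-SVP in the gas phase on the E-alkene path, 47.1 kcal/mol, is lower than that on the Z-alkene path, 50.6 kcal/mol. Now the size of the gap. The blind forecast of 3.0 kcal/mol for the gap by which the E-alkene path would lie below the other, both barriers taken in electronic energy above the reactant at its lowest located minimum at ωB97M-V/def2-TZVP//B3LYP-D3(BJ)/def2-SVP in the gas phase, came out 0.5 kcal/mol too small, which counts as a hit. In the calculation, the E-alkene path is favoured over the Z-alkene path, of the paths computed, and the barrier in electronic energy above the reactant at its lowest located minimum at ωB97M-V/def2-TZVP//B3LYP-D3(BJ)/def2-SVP in the gas phase of the Z-alkene path lies 3.5 kcal/mol above that of the E-alkene path.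

For the transition states themselves, by bond order is meant the Wiberg bond order in the IAO basis, by charge the IAO charge, at B3LYP-D3(BJ)/def2-SVP. Of C3-C4 and C8-O6, which has gone further on each path? At the E-alkene transition state, C8-O6 is further along than C3-C4, and C8-O6 is further along than C3-C4 at the Z-alkene transition state. How far has C8-O6 come in each case? The share of its change in bond order that C8-O6 has made at the Z-alkene transition state, 73%, is larger than that at the E-alkene transition state, 67%. And where does each transition state stand along its path? The transition state is central in both paths. Which quantities at the reacting atoms do the two paths share? The two paths are about the same in the share of its change in bond order that C3-C4 has made, the charge on C3, the charge on C8, the charge on O6 and the charge on C4, all at the transition state.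

The two sides of the reaction come next. As computed, the reaction energy in electronic energy between the separate, relaxed molecules of the two sides at ωB97M-V/def2-TZVP//B3LYP-D3(BJ)/def2-SVP in the gas phase on the E-alkene path, -4.5 kcal/mol, is lower than that on the Z-alkene path, -2.9 kcal/mol. The calculation also holds a second pair of barriers: the barrier in electronic energy above the reactant at its lowest located minimum at B3LYP-D3(BJ)/def2-SVP in the gas phase on the Z-alkene path, 42.5 kcal/mol, is higher than that on the E-alkene path, 40.0 kcal/mol.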